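Student: Which number should I quote as the barrier of this step, when one saddle point can carry several?

Tutor: Begin with the groups on the reacting atoms, as drawn in `Clc1ccc([N:9]=[N+:8]=[N-:3])cc1.C/[CH:1]=[CH:7]\CC#N>>C[C@H:1]1[N:9](c2ccc(Cl)cc2)[N:8]=[N:3][C@H:7]1CC#N`. C1 carries a methyl group and C7 a cyanomethyl group, and the two carbons share a double bond. N9 carries the para-chlorophenyl ring, N8 stands in the middle of the azide, and N3 is its free end.

As drawn, from left to right, this step is a 1,3-dipolar cycloaddition of an azide to an alkene.

The bonds N9-C1 and N3-C7 form, and the product holds a five-membered ring of C1, C7, N3, N8 and N9. C1-C7 drops to a single bond, and N9-N8 drops to a single bond as well.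

The forecaster reasoned that neither substituent conjugated with the double bond. It reasoned that the alkene was unactivated and disubstituted, and it expected a hard climb for that alkene. It reasoned that the step would trade a carbon-carbon pi bond and an azide pi bond for two new carbon-nitrogen bonds, and it expected an exothermic step. The loss of the aryl azide's delocalization was thought to temper that.

Now to your question. All the values that come next belong to one and the same saddle point, so the thing to quote with each is its kind of energy. For the starting value, what follows is electronic energy at ωB97M-V/def2-TZVP on geometries from B3LYP-D3(BJ)/def2-SVP in the gas phase, with each barrier counted from the separated molecules, wherever nothing else is named. The calculation arrives at a barrier that comes to 18.0 kcal/mol in electronic energy above the separated molecules at ωB97M-V/def2-TZVP//B3LYP-D3(BJ)/def2-SVP in the gas phase.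

The blind forecast of 22.0 kcal/mol for the barrier in electronic energy above the separated molecules at ωB97M-V/def2-TZVP//B3LYP-D3(BJ)/def2-SVP in the gas phase turned out 4.0 kcal/mol too high.

Now walk through the kinds of energy in turn. Zero-point energy is the vibrational energy a molecule keeps even at absolute zero. Next on the ladder stands a barrier that comes to 19.0 kcal/mol in electronic energy with zero-point energy above the separated molecules at ωB97M-V/def2-TZVP//B3LYP-D3(BJ)/def2-SVP in the gas phase. Enthalpy is the following kind, and the barrier, counted from the separated molecules, moves by 0.5 kcal/mol when enthalpy takes the place of electronic energy at B3LYP-D3(BJ)/def2-SVP in the gas phase: the two values count as about the same.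

Free energy comes after that, and here the saddle point stands at a barrier that comes to 32.0 kcal/mol in free energy (harmonic, 1 atm) above the separated molecules at ωB97M-V/def2-TZVP//B3LYP-D3(BJ)/def2-SVP in the gas phase. Put as a shift, the barrier, counted from the separated molecules, rises by 14.0 kcal/mol when free energy (harmonic, 1 atm) takes the place of electronic energy at B3LYP-D3(BJ)/def2-SVP in the gas phase. The treatment of the low modes brings a barrier that comes to 33.0 kcal/mol in free energy (low modes after Grimme, 1 atm) above the separated molecules at ωB97M-V/def2-TZVP//B3LYP-D3(BJ)/def2-SVP in the gas phase. The standard state is the remaining choice, and it brings a barrier that comes to 30.2 kcal/mol in free energy (harmonic, 1 M) above the separated molecules at ωB97M-V/def2-TZVP//B3LYP-D3(BJ)/def2-SVP in the gas phase. Alongside it stands a barrier that comes to 31.1 kcal/mol in free energy (low modes after Grimme, 1 M) above the separated molecules at ωB97M-V/def2-TZVP//B3LYP-D3(BJ)/def2-SVP in the gas phase.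

That leaves the place where the step leads. The path closes with a reaction energy that comes to -27.4 kcal/mol in electronic energy between the minima at the two ends of the path at ωB97M-V/def2-TZVP//B3LYP-D3(BJ)/def2-SVP in the gas phase. The same path also carries a reaction energy that comes to -22.9 kcal/mol in electronic energy between the minima at the two ends of the path at B3LYP-D3(BJ)/def2-SVP in the gas phase. The two sides show a reaction energy that comes to -32.5 kcal/mol in electronic energy between the separate, relaxed molecules of the two sides at ωB97M-V/def2-TZVP//B3LYP-D3(BJ)/def2-SVP in the gas phase.

The blind forecast of -30.0 kcal/mol for the reaction energy in electronic energy between the separate, relaxed molecules of the two sides at ωB97M-V/def2-TZVP//B3LYP-D3(BJ)/def2-SVP in the gas phase turned out 2.5 kcal/mol too high.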